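I start with what is drawn. One partner is `CC=C=N`, with labels `C[CH:9]=[C:2]=[NH:1]`. N1 carries H1 and is doubly bonded to C2. C2 is doubly bonded to C9. C9 bears a methyl group and one hydrogen. The other partner is `C=C=C=N`, with labels `N=C=[C:5]=[CH2:8]`. C8 is a terminal methylene end, doubly bonded to C5. C5 continues through a further cumulated carbon to an imine nitrogen with its own hydrogen.

Now the product, `C[CH:9]([C:5](=C=N)[CH3:8])[C:2]#[N:1]`. C9-C5 forms. H1-C8 forms, so the methylene end becomes a methyl group. N1-H1 breaks. C9-C2 drops to a single bond. C8-C5 drops to a single bond. N1 and C2 end as a cyano group. I count the reacting atoms: H1, N1, C2, C9, C5, C8. That is a ring of six atoms at the transition state.

What would one expect from the structures alone? The forecaster reasoned that the hydrogen on nitrogen is well placed to be handed over inside the ring, so that no intermediate would be needed. It therefore expected a path in one stage. The forecaster argued that a hydrogen passing between two atoms is a single motion, so the loss of its old bond and the gain of its new bond should go together. The forecaster pictured the hydrogen midway and the new carbon-carbon bond partly made, and so expected a central transition state. For the height, the forecaster thought that the bond from nitrogen to hydrogen was weak, that the cumulated partner was reactive and that the new cyano group would add driving force. An easier climb than for an ordinary alkene was expected.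

Now I walk the path. Two conventions come up front. For the energies, energies are given in electronic energy at B3LYP-D3(BJ)/def2-SVP in the gas phase, unless something else is named, and a barrier is counted from the complex of the two partners. For the bonds, bond orders are Wiberg bond orders in the IAO basis.

I look at the hydrogen on the way up, between N1 and C8, and at the gap from C9 to C5: at 26% of the stretch of the path in which the bonds change the electronic energy at B3LYP-D3(BJ)/def2-SVP in the gas phase is 13.1 kcal/mol above the complex of the two partners, with H1-C8 at 1.56 Å (bond order 0.25), C9-C5 at 2.51 Å (0.17), N1-H1 at 1.15 Å (0.62).

Where is the top? In the calculation, the transition state comes at 30% of the stretch of the path in which the bonds change. The climb comes out as a barrier of 13.8 kcal/mol in electronic energy above the complex of the two partners at B3LYP-D3(BJ)/def2-SVP in the gas phase. Single-point energies on the same geometries yield a barrier of 17.9 kcal/mol in electronic energy above the complex of the two partners at ωB97M-V/def2-TZVP//B3LYP-D3(BJ)/def2-SVP in the gas phase. On the height, the blind forecast of 21.0 kcal/mol for the barrier in electronic energy above the complex of the two partners at B3LYP-D3(BJ)/def2-SVP in the gas phase came out 7.2 kcal/mol too high.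

As to the place of the saddle point: the blind forecast that the transition state would be central does not hold: judged by how far the bond changes have come, the transition state is early.

Next I check the hydrogen's two bonds at the top. There, N1-H1 and H1-C8 are about equally far along at the transition state. The blind forecast that the two bonds would change together along the path is left without a verdict here.

Past the top I watch the carbon-carbon distance and the energy: at 75% of the stretch of the path in which the bonds change the electronic energy at B3LYP-D3(BJ)/def2-SVP in the gas phase is 16.8 kcal/mol below the complex of the two partners, with H1-C8 at 1.10 Å (bond order 0.89), C9-C5 at 1.99 Å (0.70), N1-H1 at 1.89 Å (0.05).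

One question remains, the shape of the whole path, and here the blind forecast that the path would run in one stage holds: the path runs in one stage.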